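Four bonds change in `C=[CH:2]C.[H]/N=[CH:1]/[NH2:8]>>[H]/N=[CH:1]/[C:2](=C)C.[NH3:8]`. Propene meets formamidine, an imine carbon that carries an amino group. As drawn, C2-C1 forms and H2-N8 forms, while C2-H2 breaks and N8-C1 breaks. The amino group leaves as ammonia, and the products are ammonia and an imine joined to an isopropenyl group. The reacting atoms form a ring of four at the transition state. In the calculation each end of the path is one complex in which the molecules lie side by side.

The IAO charges on the named atoms, at B3LYP-D3(BJ)/def2-SVP, in e, each at the reactant end of the path, at the transition state and at the product end: C2 -0.10, -0.24, 0.02; H2 0.13, 0.28, 0.22; N8 -0.48, -0.39, -0.71; C1 0.15, 0.13, 0.05.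

C2 is the middle carbon of propene, with the methyl group on one side and the methylene end on the other; at the transition state C2 is more negative than at the reactant end of the path, by 0.14 e, and than at the product end, by 0.26 e. H2 is the one hydrogen on that carbon, and the largest shift toward positive charge among the named atoms on the way to the transition state is H2's: 0.15 e.

Again reactant end, transition state, product end of the path: the Wiberg orders (IAO basis, at B3LYP-D3(BJ)/def2-SVP) of the bonds that change: C2-C1 0.00, 0.38, 1.07; H2-N8 0.00, 0.62, 0.95; C2-H2 0.94, 0.21, 0.00; N8-C1 1.20, 0.87, 0.00.

C2-H2 is the vinylic bond to hydrogen of propene and N8-C1 ties the amino nitrogen to the imine carbon; among the bonds that form or break the one furthest along at the transition state is C2-H2, which breaks, at 78% of its change in bond order; the one least far along is N8-C1, which breaks, at 27%. Over the bonds that form or break (C2-C1, H2-N8, C2-H2 and N8-C1) the synchronicity at the transition state comes to 0.74; at 1 all of them would have gone through the same share of their change in bond order.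

Added up over the changing bonds that end at one atom, the Wiberg orders at the reactant end of the path, at the transition state and at the product end come to: C2 (C2-C1 and C2-H2): 0.94, 0.59, 1.07, lowest at the transition state; H2 (H2-N8 and C2-H2): 0.94, 0.83, 0.95, lowest at the transition state. Where a labelled atom with two or more changing bonds is more negative at the transition state than at either end of the path, the sum of these bonds' orders is lowest at the transition state, by 0.10 or more against both ends, in 95 of every 100 such atoms in the steps computed for this set as this one was, neither lowest nor highest by that much in 5, and highest in 0; C2 belongs to the 95 with the lowest sum at the transition state.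

For this coupling of C2 and C1 with loss of ammonia the calculation gives a 78.9 kcal/mol barrier in electronic energy above the separated molecules at ωB97M-V/def2-TZVP//B3LYP-D3(BJ)/def2-SVP in the gas phase.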